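Which bonds have to be made and broken in `CC[N+:6](=[CH2:3])[O-:4].FC(F)(F)[C:5]#[CH:2]>>CC[N:6]1[CH2:3][C:5](C(F)(F)F)=[CH:2][O:4]1`? Take the new ones: C3-C5 forms and O4-C2 forms. And what breaks? Nothing breaks outright as drawn: C3-N6 drops to a single bond and C5-C2 drops to a double bond, and each of those atom pairs stays joined.

Now read the partners one at a time. On the left you have a nitrone. N6 carries an ethyl group and a formal plus charge; it is double-bonded to the methylene carbon C3 and single-bonded to O4, which carries a formal minus charge. So C3, N6 and O4 are the three atoms of this partner that you need to watch, and the ethyl group stands by. The other partner is an alkyne, with a triple bond between C5 and C2. C2 is the terminal carbon and holds one hydrogen; C5 bears the trifluoromethyl group.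

Which end meets which? Read it off the product: the methylene carbon C3 is joined to C5, the carbon with the trifluoromethyl group, and O4 is joined to the terminal carbon C2.

What do you get? Walk round the ring of the product: N6, C3, C5, C2, O4 and back to N6. N6 has three single bonds, to the ethyl group, to C3 and to O4. The double bond C5-C2 lies in the ring, with the trifluoromethyl group on C5 and the hydrogen on C2. Neither formal charge remains.

How many steps are there? This is one step with one saddle point, and at that saddle point the reacting atoms C3, C5, C2, O4 and N6 form a ring of five atoms.

No structure was relaxed in a solvent: each number there rests on single points at the gas-phase geometries and is set against the gas phase; energies are electronic, at B3LYP-D3(BJ)/def2-SVP, the barrier counted from the complex of the two partners; 0.5 kcal/mol or less counts as about the same. For this step the calculation gives a barrier of 10.0 kcal/mol in the gas phase. For acetonitrile, the conductor-like model raises the barrier by 0.4 kcal/mol; SMD lowers it by 0.1 kcal/mol: both count as about the same as in the gas phase. For toluene, the conductor-like model raises the barrier by 0.2 kcal/mol; SMD lowers it by 0.1 kcal/mol: both count as about the same as in the gas phase. Between the two solvents in the conductor-like model the barrier differs by 0.2 kcal/mol, which counts as about the same. By charge is meant the IAO charge. The labelled atoms are C3, O4 and N6 of the nitrone and C5 and C2 of the alkyne, and at them C3-C5 and O4-C2 form, C3-N6 drops to a single bond and C5-C2 drops to a double bond, while N6-O4 is drawn single on both sides. At the transition state the labelled atoms bear 0.21 e less charge, signs aside, than at the reactant end of the path. Of every 100 steps computed alike whose labelled atoms bear over 0.10 e less charge, signs aside, at the transition state, acetonitrile in the conductor-like model lowers the barrier in 31, leaves it about the same in 37 and raises it in 32: this step is one of the 37 with about the same barrier; in SMD acetonitrile leaves this step's barrier about the same.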